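`C[C:1]1=[CH:4][CH2:7][CH:10]=[C:9](c2ccccc2Cl)[CH2:6]1`

Look at the ring first. Each of the four starting materials is a cyclohexadiene with two ring methylene carbons, C6 and C7, set opposite each other. H6 sits on C6 and H7 sits on C7. C6 is flanked by C1, which bears a methyl group, and by C9, which bears the aryl group. C7 is flanked by C4 and C10, each of which carries one hydrogen. For the 2-chlorophenyl member the starting material is `CC1=CCC=C(c2ccccc2Cl)C1`, and the whole change is `C[C:1]1=[CH:4][CH2:7][CH:10]=[C:9](c2ccccc2Cl)[CH2:6]1>>C[c:1]1[cH:4][cH:7][cH:10][c:9](-c2ccccc2Cl)[cH:6]1.[H][H]`. The bonds H7-C7 and C6-H6 break and H7-H6 forms. The two hydrogens leave as `[H][H]`, and the six-membered ring ends up as the benzene ring of `Cc1cccc(-c2ccccc2Cl)c1`.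

All four members share that ring, that methyl group and that change. They differ in the substituent on the aryl group at C9, and C9 is bonded directly to C6, one of the two carbons that give up a hydrogen. The 2-chlorophenyl member has its chlorine at the ortho place of the aryl ring. The 3-chlorophenyl and 3-cyanophenyl members form a pair with the group at the meta place, `C[C:1]1=[CH:4][CH2:7][CH:10]=[C:9](c2cccc(Cl)c2)[CH2:6]1` and `C[C:1]1=[CH:4][CH2:7][CH:10]=[C:9](c2cccc(C#N)c2)[CH2:6]1`. The 4-nitrophenyl member, `C[C:1]1=[CH:4][CH2:7][CH:10]=[C:9](c2ccc([N+](=O)[O-])cc2)[CH2:6]1`, has the nitro group straight across the aryl ring from the link to C9.

The forecaster reasoned that C6 would carry a small negative charge at the transition state and, mistakenly, that the aryl ring would spread it; resonance can take such a charge to C4 and C10, but not to C9 or the aryl ring on it. On that premise, an aryl ring that pulls electrons through its para position should help most. The forecaster judged that the nitro group would do this best and that the 4-nitrophenyl member would have the lowest barrier. The meta cyano group was thought to pull by induction alone, and it should come next. The meta chlorine should pull the same way but more weakly. The forecaster assumed that the ortho chlorine would have that same weak pull. It should also twist the aryl ring out of the plane of the cyclohexadiene and cut off the conjugation. That should leave the 2-chlorophenyl member with the highest barrier.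

Now the barriers. The level is ωB97M-V/def2-TZVP//B3LYP-D3(BJ)/def2-SVP in the gas phase and the energies are given in electronic energy, unless something else is named; a barrier is counted from the minimum at the reactant end of the path. The blind forecast that the barriers would rise in the order the 4-nitrophenyl member, the 3-cyanophenyl member, the 3-chlorophenyl member and the 2-chlorophenyl member stays open: the calculation does not settle it: in rising order of the barrier in electronic energy above the minimum at the reactant end of the path at ωB97M-V/def2-TZVP//B3LYP-D3(BJ)/def2-SVP in the gas phase: the 2-chlorophenyl member, 49.8 kcal/mol, and the 4-nitrophenyl member, 50.0 kcal/mol, and the 3-chlorophenyl member, 50.1 kcal/mol, and the 3-cyanophenyl member, 50.1 kcal/mol, about the same. The spread comes to a range of 0.3 kcal/mol between the lowest and the highest value of the barrier in electronic energy above the minimum at the reactant end of the path at ωB97M-V/def2-TZVP//B3LYP-D3(BJ)/def2-SVP in the gas phase in the series.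

Next come the two ends of the path, the diene on one side and the biaryl plus dihydrogen on the other. In rising order of the reaction energy in electronic energy between the minima at the two ends of the path at ωB97M-V/def2-TZVP//B3LYP-D3(BJ)/def2-SVP in the gas phase: the 3-chlorophenyl member, 0.7 kcal/mol, and the 4-nitrophenyl member, 0.7 kcal/mol, and the 3-cyanophenyl member, 0.8 kcal/mol, and the 2-chlorophenyl member, 1.4 kcal/mol, about the same.

Then the saddle point, where H6 and H7 meet. For the 2-chlorophenyl member the optimised structure has lengths of 1.03 Å for H7-H6 and 1.51 Å for H7-C7 and 1.50 Å for C6-H6 at the transition state of the 2-chlorophenyl member. The 4-nitrophenyl member, with its group straight across the aryl ring, shows lengths of 1.03 Å for H7-H6 and 1.51 Å for H7-C7 and 1.50 Å for C6-H6 at the transition state of the 4-nitrophenyl member. Of the pair with the group at the meta place, H7-C7 at the transition state of the 3-cyanophenyl member, 1.51 Å, and C6-H6, 1.50 Å, are about the same, and H7-C7 at the transition state of the 3-chlorophenyl member, 1.51 Å, and C6-H6, 1.50 Å, are about the same.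

A count of bond change helps from here on: by bond order is meant the Wiberg bond order in the IAO basis, at B3LYP-D3(BJ)/def2-SVP. The three forming and breaking bonds have made 48% of their change in bond order on average at the transition state of the 2-chlorophenyl member. H7-C7 and C6-H6 are about equally far along at the transition state of the 2-chlorophenyl member. On how evenly the bonds change, the 2-chlorophenyl saddle point has a synchronicity of 0.94 at the transition state of the 2-chlorophenyl member, and the 4-nitrophenyl one has a synchronicity of 0.95 at the transition state of the 4-nitrophenyl member. The transition state is central in all four members.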